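The ring of atoms in which the bonds change has six members, and it can be read off the reaction as drawn: `F/[CH:9]=[CH:3]/[CH:2]=[CH2:5].FC(F)[CH:8]=[O:4]>>FC(F)[C@@H:8]1[C@H:9](F)[CH:3]=[CH:2][CH2:5][O:4]1`. As drawn, from left to right, this step is a hetero-Diels-Alder reaction of a diene with a heterodienophile.

Walk round that ring from the fluorine-bearing end of the diene: C9, C3, C2 and C5, then O4 and C8 of the aldehyde, whose carbon carries the difluoromethyl group. Two bonds form, C9-C8 and C5-O4, and they close the ring of the product. C3-C2 rises to a double bond. C9-C3 and C2-C5 each drop to a single bond, and C8-O4 drops to a single bond. The transition state of this path is endo, with the difluoromethyl group as the reference group.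

All of that comes from the drawing. What has to be known next is how high the saddle point stands, and a careful reader stops at the phrase itself. Above what is the height counted? In which kind of energy? By which method, and in which surroundings? One saddle point can carry several numbers, all correct, and each needs its terms beside it. Does the number stay put when the method changes on the same geometries? Does a continuum around the molecules move it? And where does the step end?

The terms come before any value: the level is ωB97M-V/def2-TZVP//B3LYP-D3(BJ)/def2-SVP in the gas phase, the energies are given in electronic energy and a barrier is counted from the separated molecules, unless something else is named. For this saddle point the calculation gives a barrier that comes to 22.4 kcal/mol above the separated molecules, in electronic energy at ωB97M-V/def2-TZVP//B3LYP-D3(BJ)/def2-SVP in the gas phase.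

That is one number from one method. What happens when the structures are kept and the method for the energy is exchanged? Keeping the structures of the saddle point and of the minima on both sides as B3LYP-D3(BJ)/def2-SVP gave them, the barrier in electronic energy above the separated molecules in the gas phase is 15.5 kcal/mol at B3LYP-D3(BJ)/def2-SVP, 21.0 kcal/mol at B3LYP-D3(BJ)/def2-TZVP, 17.0 kcal/mol at M06-2X/6-31G(d), 19.3 kcal/mol at ωB97X-D/def2-SVP and 22.4 kcal/mol at ωB97M-V/def2-TZVP.

The structures came from one of those methods, and each of the others can be held against it. In the calculation, going from B3LYP-D3(BJ)/def2-SVP to B3LYP-D3(BJ)/def2-TZVP//B3LYP-D3(BJ)/def2-SVP, in electronic energy in the gas phase, raises the barrier, counted from the separated molecules, by 5.5 kcal/mol. Likewise, going from B3LYP-D3(BJ)/def2-SVP to M06-2X/6-31G(d)//B3LYP-D3(BJ)/def2-SVP, in electronic energy in the gas phase, raises the barrier, counted from the separated molecules, by 1.5 kcal/mol. For the third comparison, going from B3LYP-D3(BJ)/def2-SVP to ωB97X-D/def2-SVP//B3LYP-D3(BJ)/def2-SVP, in electronic energy in the gas phase, raises the barrier, counted from the separated molecules, by 3.8 kcal/mol.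

The surroundings remain to be asked about. Take one solvent under two models. Going from the gas phase to a conductor-like polarizable continuum model of acetonitrile at B3LYP-D3(BJ)/def2-SVP, in electronic energy, moves the barrier, counted from the separated molecules, by 0.1 kcal/mol: the two values count as about the same. With its other model, going from the gas phase to the SMD (solvation model based on density) continuum model of acetonitrile at B3LYP-D3(BJ)/def2-SVP, in electronic energy, moves the barrier, counted from the separated molecules, by 0.9 kcal/mol: the two values count as about the same. Now the second solvent. Going from the gas phase to a conductor-like polarizable continuum model of toluene at B3LYP-D3(BJ)/def2-SVP, in electronic energy, moves the barrier, counted from the separated molecules, by 0.1 kcal/mol: the two values count as about the same. And with its other model, going from the gas phase to the SMD (solvation model based on density) continuum model of toluene at B3LYP-D3(BJ)/def2-SVP, in electronic energy, moves the barrier, counted from the separated molecules, by 0.5 kcal/mol: the two values count as about the same.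

Where does the step lead once the saddle point is passed? The step shows a reaction energy that comes to -27.0 kcal/mol between the minima at the two ends of the path, in electronic energy at B3LYP-D3(BJ)/def2-SVP in the gas phase. It also shows a reaction energy that comes to -28.5 kcal/mol between the minima at the two ends of the path, in electronic energy at ωB97M-V/def2-TZVP//B3LYP-D3(BJ)/def2-SVP in the gas phase.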